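Two separate molecules stand on the page, and the first thought on seeing them is of a new ring closing between them: `O=[N+]([O-])c1ccc([C:4]#[N+:9][O-:7])cc1.C[C:6]#[C:2]Br>>C[c:6]1[c:4](-c2ccc([N+](=O)[O-])cc2)[n:9][o:7][c:2]1Br`. As drawn, from left to right, this step is a 1,3-dipolar cycloaddition of a nitrile oxide to an alkyne. Partner A is `O=[N+]([O-])c1ccc([C:4]#[N+:9][O-:7])cc1`, which bears C4, O7 and N9, and partner B is `C[C:6]#[C:2]Br`, which bears C2 and C6. C4 carries a phenyl ring with a nitro group at its para position and is triply bonded to N9, which bears O7. C6 carries the methyl group and C2 the bromine, with a triple bond between them. Two bonds form, C4-C6 and O7-C2, and the product ring has C4, N9, O7, C2 and C6 as its five members.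

The forecaster reasoned that the nitrile oxide should add across the triple bond and that both new bonds should close in a single transition state. The forecaster reasoned that the nitro group should withdraw from the aryl ring and that C4 should become a better electrophile. Bromine on C2 was thought to act as a weak pi donor. That donation should push electron density onto C6, and the methyl group there should add a mild push of its own. The forecaster concluded that C4-C6 should be noticeably shorter than O7-C2 at the transition state. The forecaster argued that bringing two molecules together should add an entropic penalty to the free energy. The forecaster judged that neither partner should be strongly activated in the push-pull sense. It reasoned that the forming bonds should still be short of their final lengths at the saddle point, and that the triple bonds should be only partly bent. It concluded that the transition state would be central.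

Now the calculation. The saddle point has a single imaginary frequency of 436i cm-1. The path runs in one stage. The optimised structure has C4-C6 at 2.28 Å at the transition state, and the forecast of 2.15 Å for C4-C6 was 0.13 Å too short, which counts as a hit. Across the forming ring the calculation places O7-C2 at 2.31 Å. The forecast of 2.45 Å for O7-C2 was 0.14 Å too long, which counts as a hit. The finished ring has C4-C6 at 1.44 Å at the product end of the path and O7-C2 at 1.34 Å.

How far have the bonds come? The bond orders are of Wiberg's kind, in the IAO basis and the charges are IAO charges, at B3LYP-D3(BJ)/def2-SVP. The two forming bonds stand with C4-C6 with a bond order of 0.24 at the transition state and O7-C2 with a bond order of 0.20. The bonds of the old framework show N9-O7 with a bond order of 1.44, C4-N9 with a bond order of 2.08 and C6-C2 with a bond order of 2.50. C4-C6 has made 20% of its change in bond order, and O7-C2 has made 17% of its change in bond order. The two forming bonds have made 19% of their change in bond order on average. C4-C6 and O7-C2 are about equally far along at the transition state. The blind forecast that the transition state would be central does not hold: this is an early transition state.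

The frontier orbitals come next. Partner A brings the HOMO of partner A at -7.2 eV at B3LYP-D3(BJ)/def2-SVP and the LUMO of partner A at -3.1 eV at B3LYP-D3(BJ)/def2-SVP. Partner B brings the HOMO of partner B at -6.9 eV at B3LYP-D3(BJ)/def2-SVP and the LUMO of partner B at 0.3 eV at B3LYP-D3(BJ)/def2-SVP. The gap from the HOMO of partner A to the LUMO of partner B at B3LYP-D3(BJ)/def2-SVP, 7.5 eV, is larger than the gap from the HOMO of partner B to the LUMO of partner A at B3LYP-D3(BJ)/def2-SVP, 3.8 eV.

For the energies, the level is ωB97M-V/def2-TZVP//B3LYP-D3(BJ)/def2-SVP in the gas phase, the energies are given in free energy (low modes after Grimme, 1 M) and a barrier is counted from the separated molecules, unless something else is named. Reaching the saddle point means bending both molecules: the electronic distortion energy of partner A at B3LYP-D3(BJ)/def2-SVP in the gas phase, 17.5 kcal/mol, is larger than that of partner B, 10.1 kcal/mol. Between them the calculation finds an electronic interaction energy of -12.7 kcal/mol between the two distorted partners at the transition state at B3LYP-D3(BJ)/def2-SVP in the gas phase. The whole step comes with a reaction energy that comes to -70.3 kcal/mol in free energy (low modes after Grimme, 1 M) between the separate, relaxed molecules of the two sides at ωB97M-V/def2-TZVP//B3LYP-D3(BJ)/def2-SVP in the gas phase. The electronic profile has a barrier that comes to 14.8 kcal/mol in electronic energy above the separated molecules at B3LYP-D3(BJ)/def2-SVP in the gas phase. The free-energy profile has a barrier that comes to 28.6 kcal/mol in free energy (low modes after Grimme, 1 M) above the separated molecules at ωB97M-V/def2-TZVP//B3LYP-D3(BJ)/def2-SVP in the gas phase. The blind forecast of 25.0 kcal/mol for the barrier in free energy (low modes after Grimme, 1 M) above the separated molecules at ωB97M-V/def2-TZVP//B3LYP-D3(BJ)/def2-SVP in the gas phase was 3.6 kcal/mol too low.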